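`C[C@@H:5]1[C:1](=O)[CH:3]=[C:8]1c1c(F)c(F)c(F)c(F)c1F>>C/[CH:5]=[C:8](/c1c(F)c(F)c(F)c(F)c1F)[CH:3]=[C:1]=O`

`COC(OC)[C:8]1=[CH:3][C:1](=O)[C@H:5]1C>>COC(OC)/[C:8]([CH:3]=[C:1]=O)=[CH:5]/C`

One class holds both reactions shown: taken from left to right as drawn, either one is an electrocyclic ring opening of a cyclobutenone to a vinylketene.

Both reactions share the reacting atoms: C1 carries the oxygen, C3 one hydrogen, C5 a hydrogen and the methyl group, and C8 the group that varies. Left-hand side, in each case: a four-membered ring of carbon atoms with a ketone carbonyl and a ring double bond. Its atoms in order are C1, C3, C8 and C5, with C5 joined back to C1 and the double bond between C3 and C8. Right-hand side, in each case: an open chain, with the methyl-bearing C5, then C8, then C3, then C1, and the oxygen on C1 closing the ketene end.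

C1-C5 breaks, so the ring is gone. C3-C8 drops to a single bond. C1-C3 rises to a double bond, and C8-C5 rises to a double bond.

The one group changed is the substituent on C8. In the pentafluorophenyl member it is a pentafluorophenyl ring, joined through one of its carbons; in the dimethoxymethyl member it is a dimethoxymethyl group, a carbon carrying one hydrogen and two methoxy groups. On both sides of each reaction the group sits directly on C8, an atom whose bonds change: C3-C8 and C8-C5 meet there.

Reactants and products keep the structures optimised at B3LYP-D3(BJ)/def2-SVP, at whichever level their energy is computed; which member has the lower, that is the more negative, reaction energy is said only for differences above 1.0 kcal/mol; either member's reaction energy is a difference between the reactant and the product, each at its lowest located minimum: right-hand side less left-hand side; the four reaction energies are electronic energies, computed for the gas phase.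

At M06-2X/def2-TZVP the pentafluorophenyl member shows a reaction energy of -0.6 kcal/mol, the dimethoxymethyl member one of -5.5 kcal/mol; the difference comes to 4.9 kcal/mol, and the lower value belongs to the dimethoxymethyl member.

At ωB97M-V/def2-TZVP the reaction energy of the pentafluorophenyl member is 1.3 kcal/mol and that of the dimethoxymethyl member -3.1 kcal/mol; the dimethoxymethyl member's reaction energy is the lower of the two, by 4.4 kcal/mol.

The dimethoxymethyl member's reaction energy less the pentafluorophenyl member's equals the energy of an exchange on paper, in which the dimethoxymethyl member's reaction runs forwards and the pentafluorophenyl member's backwards.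

The pentafluorophenyl member's reaction energy shifts by +1.9 kcal/mol between M06-2X/def2-TZVP and ωB97M-V/def2-TZVP; the dimethoxymethyl member's shifts by +2.4 kcal/mol; the difference was -4.9 kcal/mol and becomes -4.4 kcal/mol: a change of 0.5 kcal/mol.

From 307 reactions of this class 350 pairs were formed and counted: a reaction energy shifts by 2.4 kcal/mol in the median, a difference by 0.3 kcal/mol (sizes only); eight in ten differences change by 0.6 kcal/mol at most; a lower member can be named at M06-2X/def2-TZVP in 247 pairs: at ωB97M-V/def2-TZVP the same member is lower in 229, the other in none, and the call is too close in 18; this pair was itself counted.

For one more pair from the class, estimate the difference at ωB97M-V/def2-TZVP by the one at M06-2X/def2-TZVP; eight times out of ten the two lie within 0.6 kcal/mol; in 229 of the 247 ranked pairs the lower member stays the same; single reaction energies are shifted at least twice as much, 2.4 kcal/mol against 0.3 kcal/mol in the median; what is measured is the change of level, not the error of either level.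

This pair: a change of 0.5 kcal/mol in the difference, within the 0.6 kcal/mol that covers eight pairs in ten; and the dimethoxymethyl member keeps the lower reaction energy from M06-2X/def2-TZVP to ωB97M-V/def2-TZVP.

How often such an estimate holds was counted on some computed cases of the class; for further cases it may hold less often.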